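Which groups sit on the reacting atoms? In `C[C:3](C)=[N+:4]=[N-:7]` two methyl groups sit on C3, the carbon of the diazo unit, and the chain runs on from C3 through N4, which bears the formal positive charge, to the terminal N7, which bears the formal negative charge. In `C[C:5](C)=[CH2:6]` two methyl groups sit on C5, while its double-bond partner C6 is a methylene end with two hydrogens and no carbon group on it.

What do the drawn structures say happens to these atoms? The product is `C[C:3]1(C)[N:4]=[N:7][CH2:6][C:5]1(C)C`, a ring of five atoms in the order C3, N4, N7, C6, C5. C3-C5 forms, and N7-C6 forms. The three atoms of the diazo unit thus add across the alkene, end to end: C3 goes to the carbon with the methyl groups, N7 to the methylene end.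

What becomes of the multiple bonds of the two reactants? C3-N4 drops to a single bond. C5-C6 drops to a single bond. N4-N7 is drawn double in both the diazo compound and the product, and the formal charges on N4 and N7 are gone from the ring.

What do the carbons carry in the product? C3 keeps its two methyl groups and has N4 and C5 as its other neighbours. C5 keeps its two methyl groups and has C3 and C6 as its other neighbours, which makes four carbons around it. C6 keeps its two hydrogens and stands between C5 and N7. No hydrogen moves and no atom leaves, so the product holds every atom of the two reactants.

How are the reacting atoms arranged at the saddle point? The transition state has C3, N4, N7, C6 and C5 in a ring of five atoms, with C3-C5 and N7-C6 as the two bonds that close it.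

How high is the barrier to this step?

Energies are electronic, at B3LYP-D3(BJ)/def2-SVP; the barrier is counted from the complex of the two partners; each number in a solvent rests on single points at the gas-phase geometries and is set against the gas phase; 0.5 kcal/mol or less counts as about the same. The calculation gives this step a barrier of 19.7 kcal/mol in the gas phase.

In acetonitrile the conductor-like model raises the barrier by 0.4 kcal/mol and SMD raises it by 0.4 kcal/mol: both count as about the same as in the gas phase. In toluene the conductor-like model raises the barrier by 0.2 kcal/mol and SMD raises it by 0.4 kcal/mol: both count as about the same as in the gas phase. Between the two solvents in the conductor-like model the barrier differs by 0.2 kcal/mol, which counts as about the same.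

The charges are IAO charges. As drawn, the labelled atoms are C3, N4 and N7 of the diazo unit and C5 and C6 of the alkene, and at them C3-C5 forms, N7-C6 forms, C3-N4 drops to a single bond and C5-C6 drops to a single bond. Signs aside, the labelled atoms bear 0.29 e less charge at the transition state than at the reactant end of the path. Take 100 steps computed alike whose labelled atoms bear over 0.10 e less charge, signs aside, at the transition state: acetonitrile in the conductor-like model lowers the barrier in 31 of them, leaves it about the same in 36 and raises it in 33; this step is among the 36 with about the same barrier; in SMD acetonitrile leaves this step's barrier about the same.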